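`CC(C)(C)/[C:3](=[CH:6]/[CH-:2][N+:10](C)=[CH2:7])[CH3:5]`

I start with the drawing. C3 carries a tert-butyl group and a methyl group, C5, and it is double-bonded to C6. C6 is joined to C2, which has the formal negative charge. C2 is bonded to N10, which has the formal positive charge. N10 also carries a methyl group and is double-bonded to the methylene carbon C7.

Here is the step as drawn: `CC(C)(C)/[C:3](=[CH:6]/[CH-:2][N+:10](C)=[CH2:7])[CH3:5]>>CC(C)(C)[C:3](/[CH:6]=[CH:2]\[N:10](C)[CH3:7])=[CH2:5]`.

I follow H5. It sits on C5 on the left and on C7 on the right. So H5-C5 breaks and H5-C7 forms. C5-C3 rises to a double bond and C6-C2 rises to a double bond. C3-C6 drops to a single bond and N10-C7 drops to a single bond. The right side has no formal charges.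

As drawn, from left to right, this step is a [1,6] shift of hydrogen from a methyl group, cis to the dipole on the far carbon of the vinyl group, to the methylene end of a vinyl azomethine ylide, giving an N-methyl-1-aminodiene.

That settles the bonds. Now I need the energies. How high is the barrier at each level? How much energy lies between the two ends? The saddle point and the minima on both sides were optimised at B3LYP-D3(BJ)/def2-SVP. Every other level here is a single point on those structures.

What follows is electronic energy at B3LYP-D3(BJ)/def2-SVP in the gas phase, with each barrier counted from the reactant at its lowest located minimum, wherever nothing else is named. The calculation gives this step a 5.6 kcal/mol barrier in electronic energy above the reactant at its lowest located minimum at B3LYP-D3(BJ)/def2-SVP in the gas phase. I change the basis set next, and the computed step has a 5.4 kcal/mol barrier in electronic energy above the reactant at its lowest located minimum at B3LYP-D3(BJ)/6-31G(d)//B3LYP-D3(BJ)/def2-SVP in the gas phase. Then I change the method and the basis set, and I arrive at a 6.6 kcal/mol barrier in electronic energy above the reactant at its lowest located minimum at ωB97X-D/def2-TZVP//B3LYP-D3(BJ)/def2-SVP in the gas phase.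

Now the two ends of the step, in the same order of levels. I begin with a -20.6 kcal/mol reaction energy in electronic energy between the reactant and the product, each at its lowest located minimum at B3LYP-D3(BJ)/def2-SVP in the gas phase. The second entry is a -22.1 kcal/mol reaction energy in electronic energy between the reactant and the product, each at its lowest located minimum at B3LYP-D3(BJ)/6-31G(d)//B3LYP-D3(BJ)/def2-SVP in the gas phase. The third entry is a -24.4 kcal/mol reaction energy in electronic energy between the reactant and the product, each at its lowest located minimum at ωB97X-D/def2-TZVP//B3LYP-D3(BJ)/def2-SVP in the gas phase.

Now I set the barrier at a second level beside the barrier at the level of the geometry. Going from B3LYP-D3(BJ)/def2-SVP to B3LYP-D3(BJ)/6-31G(d)//B3LYP-D3(BJ)/def2-SVP, in electronic energy in the gas phase, moves the barrier, counted from the reactant at its lowest located minimum, by 0.2 kcal/mol: the two values count as about the same.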